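Problem: carbon monoxide `[C-]#[O+]` meets the aminal `CNC(C)NC` in the step `[C-:8]#[O+:9].CN[CH:5]([NH:3]C)[CH3:2]>>CN[CH:5]=[CH2:2].C[NH:3][CH:8]=[O:9]`, which gives `C=CNC` and `C[NH:3][CH:8]=[O:9]`. How high is the barrier, and which of the two new bonds to C8 is further along at the transition state? The convention: energies are given in electronic energy at B3LYP-D3/TZVP in the gas phase, unless something else is named, and a barrier is counted from the separate reactants, each as the data set optimised it on its own. The energies are the RGD1 data set's own, at B3LYP-D3/TZVP; the set assigned the saddle point to this reaction with a trained classifier and reports no path followed from it at a DFT level; bond orders and charges are ours, at B3LYP-D3(BJ)/def2-SVP on the data set's geometries.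

Solution. Begin with the drawn structures. In the reactants C8 is bonded to O9 alone. C5 carries two methylamino groups, one of them through N3, and the methyl carbon C2, which bears H2. In the products N3 and the former H2 both sit on C8, and C5 is joined to C2 by a double bond. Four bonds therefore change as drawn: C8-N3 forms, C8-H2 forms, N3-C5 breaks, H2-C2 breaks. C5-C2 rises to a double bond, and C8-O9 drops from a triple to a double bond. The atoms C8, H2, C2, C5 and N3 make a ring of five at the saddle point, with C8 as the one atom that takes up both groups.

What should the barrier be? The forecaster reasoned that the nitrogen remaining on the aminal carbon could support positive character there, so that stretching the breaking carbon-nitrogen bond should be cheap. It reasoned that the hydrogen would come from an unactivated methyl group and that carbon monoxide would be a poor taker of both hydrogen and amine nitrogen. The forecaster assumed a roughly thermoneutral reaction, so that no driving force would relieve the climb. The forecaster concluded that the barrier would be high.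

For the climb the calculation gives a 57.2 kcal/mol barrier in electronic energy at B3LYP-D3/TZVP in the gas phase (above the separate reactants, each as the data set optimised it on its own). On this height: the blind forecast of 44.0 kcal/mol for the barrier in electronic energy at B3LYP-D3/TZVP in the gas phase (above the separate reactants, each as the data set optimised it on its own) came out 13.2 kcal/mol too low. Between the two sides the calculation gives a -6.2 kcal/mol reaction energy in electronic energy at B3LYP-D3/TZVP in the gas phase (between the molecules of the two sides, each as the data set optimised it on its own). For the back reaction that leaves a reverse barrier of 63.5 kcal/mol in electronic energy at B3LYP-D3/TZVP in the gas phase (above the separate products, each as the data set optimised it on its own).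

What does the saddle point look like? The forecaster expected a product-like transition state. It pictured the new carbon-nitrogen bond as fairly short and expected the old one to be considerably stretched.

The geometry from the calculation has C8-H2 at 1.86 Å and C8-N3 at 1.54 Å and H2-C2 at 1.15 Å and N3-C5 at 2.34 Å at the transition state. On the forming bond to nitrogen: the forecast of 1.80 Å for C8-N3 came out 0.26 Å too long. On the breaking bond to nitrogen: the forecast of 1.95 Å for N3-C5 came out 0.39 Å too short.

How far has each bond come? Here by bond order is meant the Wiberg bond order in the IAO basis, by charge the IAO charge, at B3LYP-D3(BJ)/def2-SVP on the data set's geometries. For the two bonds to nitrogen, C8-N3 stands at 73% of its change in bond order at the transition state, and N3-C5 stands at 75% of its change in bond order. For the two bonds to hydrogen, C8-H2 stands at 21% of its change in bond order, and H2-C2 stands at 25% of its change in bond order. At C8 itself, the bond order of C8-N3 at the transition state, 0.92, is larger than that of C8-H2, 0.19. On the aminal side, the bond order of H2-C2 at the transition state, 0.72, is larger than that of N3-C5, 0.24. Over the whole ring, the four forming and breaking bonds have made 49% of their change in bond order on average at the transition state, and the transition state is central. The carbon-oxygen bond of the former carbon monoxide shows a C8-O9 bond order of 1.90 at the transition state, and the coming double bond shows a C5-C2 bond order of 1.14. The charges give C5 with a charge of 0.11 e and N3 with a charge of -0.37 e. On the second question of the problem: at the transition state, C8-H2 is less advanced than C8-N3.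

Answer: a barrier of 57.2 kcal/mol in electronic energy at B3LYP-D3/TZVP in the gas phase (above the separate reactants, each as the data set optimised it on its own); C8-N3 further along than C8-H2 at the transition state.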